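In `COC[n:5]1[n:8][c:4](C)[o:9][c:3]1=O` a methoxymethyl group sits on N5, joined through its methylene carbon, and a methyl group sits on C4. N5 and C4 are the two neighbours of N8, which bears no group. The molecule is a neutral five-membered ring with the atoms N5, N8, C4, O9 and C3 in turn, and its two nitrogens are bonded to each other. C3 is a carbonyl carbon with an outer oxygen on it, and it stands between N5 and O9, the ring oxygen. The reaction takes this ring apart at two bonds: C4-O9 breaks and N5-C3 breaks. C3 leaves with O9 and its outer oxygen as carbon dioxide, `O=[C:3]=[O:9]`, and C3-O9 rises to a double bond. The other product, `COC[N-:5][N+:8]#[C:4]C`, is an open chain. What is new in it is a triple bond between C4 and N8, a positive charge on N8 and a negative charge on N5.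

A card (a summary in numbers, counted over reactions of one class) of this reaction's class rests on 34 reactions that we have computed ourselves; each is, as drawn, a loss of carbon dioxide from a 1,3,4-oxadiazol-2(3H)-one to a nitrile imine; without exception they start from a 3-methyl-1,3,4-oxadiazol-2-one with a group at position 5, a 3-ethyl-1,3,4-oxadiazol-2-one with a carbon group at position 5, a 5-methyl or 5-phenyl-1,3,4-oxadiazol-2-one with a group on nitrogen 3, or a 5-methyl-3-phenyl-1,3,4-oxadiazol-2-one with a group in the meta position. A barrier counts from the minimum at the reactant end of the path; all energies are electronic, at ωB97M-V/def2-TZVP//B3LYP-D3(BJ)/def2-SVP in the gas phase. On the card the middle eight tenths of the barriers run from 57.0 kcal/mol to 61.1 kcal/mol, around a median of 58.8 kcal/mol. On its own members, one left out at a time, the card's estimate errs by 1.6 kcal/mol on the mean and stays within two kcal/mol for 79% of them. This reaction's own estimate, made without it, is 58.8 kcal/mol. For this reaction the calculation gives a barrier of 57.4 kcal/mol. Of the card's barriers eight in ten fill a range, and this one lies inside it. The estimate missed by 1.4 kcal/mol, too high; that is about as large as the card's mean error of 1.6 kcal/mol. At the saddle point, C4-O9 measures 2.30 Å to 2.52 Å in eight of ten of the card's reactions, 2.47 Å by the card's estimate and 2.45 Å in the calculation; N5-C3 measures 1.65 Å to 1.76 Å in eight of ten of the card's reactions, 1.67 Å by the card's estimate and 1.67 Å in the calculation.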